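Take a look at the reaction as drawn, and start with the groups that sit on and next to the reacting atoms: `[H]/[N:6]=[CH:1]/[C:3](C)(O)[OH:9]>>C[C:3]1(O)[NH:6][CH:1]1[OH:9]`. The steps of one class all share one pattern of changing bonds between the same elements; in this step a carbon-nitrogen bond forms, a carbon-oxygen bond forms, a carbon-oxygen bond breaks and a carbon-nitrogen double bond becomes a single bond; the members are steps that start from one molecule, taken from a public data set and computed anew. Membership goes by the changing bonds and by which of them share an atom, not by what else the molecule bears; the largest member has 9 non-hydrogen atoms. What do you have on the left? You have an open chain with an imine at one end: N6 carries one hydrogen and a double bond to C1, and C1 carries one hydrogen and is joined to C3. Next door, C3 bears a methyl group and two hydroxyl groups, and the oxygen of one of those hydroxyl groups is O9. Which atoms take part, then? Four of them do: C1, C3, N6 and O9. Where does O9 go? C3-O9 breaks and C1-O9 forms. And what happens at N6? C3-N6 forms, and C1-N6 drops to a single bond. At the saddle point, C1, N6, C3 and O9 make up a ring of four atoms. What is new in the product? You now find a ring of three atoms, closed by C1, N6 and C3. In it, C1 bears one hydrogen and the O9 hydroxyl group, C3 bears the methyl group and the remaining hydroxyl group, and N6 bears one hydrogen. Barriers from the minimum at the reactant end of the path, in electronic energy, in the gas phase, on geometries optimised at B3LYP-D3(BJ)/def2-SVP. Between B3LYP-D3(BJ)/def2-SVP and ωB97M-V/def2-TZVP this step's barrier moves by +1.7 kcal/mol: from 67.3 kcal/mol to 69.0 kcal/mol. In its class, 74 steps computed alike, the same change comes to +0.9 kcal/mol in the median and to between -3.3 kcal/mol and +3.1 kcal/mol in eight of ten: this step lies inside that span. Here the allowance outweighs the class's median move, +0.9 kcal/mol; take the barrier at B3LYP-D3(BJ)/def2-SVP of a next step computed alike and add the median of its class; the barrier at ωB97M-V/def2-TZVP should lie within 4.2 kcal/mol of that: of the steps counted, eight of ten or more bear that out. This step's own barriers, 67.3 kcal/mol at B3LYP-D3(BJ)/def2-SVP and 69.0 kcal/mol at ωB97M-V/def2-TZVP, differ by 1.7 kcal/mol; the class's median added gives a sum of 68.2 kcal/mol, 0.8 kcal/mol away: within the allowance. This step is one of the 74 steps counted.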